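What could the forecaster see, and what was hidden? It saw the drawn structures, the bonds that change, and the kind of calculation asked for. It saw no energy, no length and no bond order. The reactant is `COC[C@@H](O)CO`, a chain with a methoxy group at one end, a hydroxyl group on the stereocentre, and a primary alcohol at the other end. The products are the aldehyde `COC[C@@H](O)C=O` and `[H][H]`. Written with labels, the step is `COC[C@@H](O)[CH2:9][OH:4]>>COC[C@@H](O)[CH:9]=[O:4].[H][H]`. C9-H9 breaks, O4-H4 breaks, and H9-H4 forms. C9-O4 rises to a double bond. The reacting atoms C9, H9, H4 and O4 close a ring of four atoms at the transition state, and nothing else in the drawing takes part in the bond changes.

What did the forecaster make of this? The forecaster reasoned that two strong single bonds would have to be partly broken inside that small ring while the new bond is only partly made. It expected a very large barrier, because C9-H9 would have to stretch a great deal before the new bond could pay anything back. The forecaster thought the alkyl group on C9 should soften the barrier only mildly. The neighbouring hydroxyl group and the methoxymethyl chain were expected to stay outside the bonding. On geometry, the forecaster argued that C9-H9 should be strongly stretched, since H9 would have to travel the farthest. It reasoned that H9-H4 should already stand close to its final length, because the joining of the two hydrogens would run ahead of the cleavage at oxygen. The forecaster concluded that the transition state would look like the products and would therefore be late.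

What has to be known to begin with? Whether the stationary point is a true saddle point for this motion. The optimised structure has a single imaginary frequency of 2190i cm-1.

Which lengths come next? The bond from carbon to hydrogen starts with C9-H9 measuring 1.11 Å at the reactant end of the path. At the saddle point the calculation finds C9-H9 measuring 1.49 Å at the transition state. On this distance, the forecast of 1.50 Å for C9-H9 came out 0.01 Å too long, which counts as a hit.

And the two hydrogens? The geometry shows H9-H4 measuring 1.02 Å, to be set beside H9-H4 measuring 0.76 Å at the product end of the path. The blind forecast of 1.00 Å for H9-H4 at the transition state came out 0.02 Å too short, which counts as a hit.

The third bond of the ring was given no number by the forecaster, yet the geometry is incomplete without it. It begins with O4-H4 measuring 0.96 Å at the reactant end of the path and has O4-H4 measuring 1.38 Å at the transition state.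

How high is the saddle point? An energy needs its convention stated: energies are given in electronic energy at M06-2X/def2-TZVP//B3LYP-D3(BJ)/def2-SVP in the gas phase, unless something else is named, and a barrier is counted from the minimum at the reactant end of the path. The reaction itself comes with a 23.4 kcal/mol reaction energy in electronic energy between the minima at the two ends of the path at M06-2X/def2-TZVP//B3LYP-D3(BJ)/def2-SVP in the gas phase. The climb comes out as a 93.4 kcal/mol barrier in electronic energy above the minimum at the reactant end of the path at M06-2X/def2-TZVP//B3LYP-D3(BJ)/def2-SVP in the gas phase. As to that height, the blind forecast of 86.0 kcal/mol for the barrier in electronic energy above the minimum at the reactant end of the path at M06-2X/def2-TZVP//B3LYP-D3(BJ)/def2-SVP in the gas phase came out 7.4 kcal/mol too low.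

Lengths alone do not say how far each bond has changed, and that calls for another quantity. A word on definitions: by bond order is meant the Wiberg bond order in the IAO basis, by charge the IAO charge, at B3LYP-D3(BJ)/def2-SVP. For the new bond, H9-H4 stands at 26% of its change in bond order at the transition state. For the bond at carbon, C9-H9 stands at 61% of its change in bond order. For the bond at oxygen, O4-H4 stands at 80% of its change in bond order. Two of these can be placed against the new bond: C9-H9 is further along than H9-H4 at the transition state, and at the transition state, H9-H4 is less advanced than O4-H4. By bond order, the forecast that the joining of the two hydrogens would run ahead of the cleavage at oxygen does not hold. Does the path fall into separate parts? In the calculation, along the path the bonds change in one stage, with a synchronicity of 0.74 at the transition state.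

Where on the way from reactant to products does the saddle point then stand? The answer needs one figure over all three bonds: on average the three forming and breaking bonds stand at 56% of their change in bond order at the transition state. Concerning the position of the transition state, the blind forecast that the transition state would be late does not hold: the saddle point is central.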